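`COC(=O)[CH:7]=[N+:4]=[N-:1].C[C:2]1=[CH:5]C1`

Two bonds have to be made here: C7-C2 forms and N1-C5 forms. Nothing is marked as breaking. Before any number is believed, it is worth asking what the structures themselves say.

The diazo compound `COC(=O)[CH:7]=[N+:4]=[N-:1]` carries three atoms in a row, C7, N4 and N1, with a formal positive charge on N4 and a formal negative charge on N1; the ester group hangs on C7. The other molecule, `C[C:2]1=[CH:5]C1`, is a ring of three carbons with a double bond C2-C5 and a methyl group on C2. In the product `COC(=O)[C@H:7]1[N:4]=[N:1][C@@H:5]2C[C@:2]12C` the carbon that bears the ester group is joined to the carbon that bears the methyl group, and the outer nitrogen is joined to the carbon that bears a hydrogen. C2-C5 drops to a single bond, and C7-N4 drops to a single bond as well. At the saddle point the reacting atoms form a ring of five atoms, with the ester carbonyl group s-trans to the C7-N4 bond.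

What has to be known next? How high is the saddle point above the two molecules, and how does that height read when the same structures are handed to another level? To speak of energies a convention is needed: what follows is electronic energy at B3LYP-D3(BJ)/def2-SVP in the gas phase wherever nothing else is named, with each barrier counted from the separated molecules. The optimisation itself leads to a barrier of 10.0 kcal/mol in electronic energy above the separated molecules at B3LYP-D3(BJ)/def2-SVP in the gas phase.

Is one number enough to quote? A sceptic asks for the others, one level at a time. A single point on these structures yields a barrier of 9.7 kcal/mol in electronic energy above the separated molecules at PBE0-D3(BJ)/def2-SVP//B3LYP-D3(BJ)/def2-SVP in the gas phase. Next in the list stands a barrier of 12.4 kcal/mol in electronic energy above the separated molecules at PBE0-D3(BJ)/def2-TZVP//B3LYP-D3(BJ)/def2-SVP in the gas phase. Then comes a barrier of 13.3 kcal/mol in electronic energy above the separated molecules at ωB97X-D/def2-SVP//B3LYP-D3(BJ)/def2-SVP in the gas phase. The fifth entry is a barrier of 16.7 kcal/mol in electronic energy above the separated molecules at ωB97X-D/def2-TZVP//B3LYP-D3(BJ)/def2-SVP in the gas phase.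

And what is released once the two bonds are closed? The geometry's own level has a reaction energy in electronic energy between the separate, relaxed molecules of the two sides at B3LYP-D3(BJ)/def2-SVP in the gas phase that comes to -48.7 kcal/mol. For the remaining levels I take the same order, starting with a reaction energy in electronic energy between the separate, relaxed molecules of the two sides at PBE0-D3(BJ)/def2-SVP//B3LYP-D3(BJ)/def2-SVP in the gas phase that comes to -56.8 kcal/mol. After it stands a reaction energy in electronic energy between the separate, relaxed molecules of the two sides at PBE0-D3(BJ)/def2-TZVP//B3LYP-D3(BJ)/def2-SVP in the gas phase that comes to -53.7 kcal/mol. The next single points bring a reaction energy in electronic energy between the separate, relaxed molecules of the two sides at ωB97X-D/def2-SVP//B3LYP-D3(BJ)/def2-SVP in the gas phase that comes to -56.3 kcal/mol. The list closes with a reaction energy in electronic energy between the separate, relaxed molecules of the two sides at ωB97X-D/def2-TZVP//B3LYP-D3(BJ)/def2-SVP in the gas phase that comes to -51.5 kcal/mol.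

How far, then, does each barrier stand from that of the optimisation? Level by level: in electronic energy in the gas phase, the change from B3LYP-D3(BJ)/def2-SVP to PBE0-D3(BJ)/def2-SVP//B3LYP-D3(BJ)/def2-SVP moves the barrier, counted from the separated molecules, by 0.3 kcal/mol, which counts as about the same. In electronic energy in the gas phase, the change from B3LYP-D3(BJ)/def2-SVP to PBE0-D3(BJ)/def2-TZVP//B3LYP-D3(BJ)/def2-SVP raises the barrier, counted from the separated molecules, by 2.4 kcal/mol. In electronic energy in the gas phase, the change from B3LYP-D3(BJ)/def2-SVP to ωB97X-D/def2-SVP//B3LYP-D3(BJ)/def2-SVP raises the barrier, counted from the separated molecules, by 3.2 kcal/mol. In electronic energy in the gas phase, the change from B3LYP-D3(BJ)/def2-SVP to ωB97X-D/def2-TZVP//B3LYP-D3(BJ)/def2-SVP raises the barrier, counted from the separated molecules, by 6.7 kcal/mol.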